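How much does the computed barrier of this step depend on the kind of calculation, and what do I allow for on a next step of its class?

Start with the groups at the reacting atoms, as drawn: `[CH:9]#[N+:5][CH2-:6].CC(=O)c1ccc([C:7]#[C:2]C)cc1>>CC(=O)c1ccc([C:7]2=[C:2](C)[CH2:6][N:5]=[CH:9]2)cc1`. As drawn, from left to right, this step is a 1,3-dipolar cycloaddition of a nitrile ylide to an alkyne.

The nitrile ylide is a chain of three heavy atoms. C9 carries one hydrogen and a triple bond to N5. N5 carries the formal positive charge and a single bond to C6. C6 is a methylene end with two hydrogens and the formal negative charge.

In the alkyne, a triple bond joins C7 and C2, and neither carbon has a hydrogen. C7 carries a benzene ring, which bears an acetyl group para to the alkyne. C2 carries a methyl group.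

Two bonds form. C9-C7 joins the hydrogen-bearing end of the ylide to the aryl-bearing alkyne carbon, and C6-C2 joins the methylene end to the methyl-bearing alkyne carbon.

The product holds a new five-membered ring of C7, C2, C6, N5 and C9, with no formal charge on it. C7-C2 is a double bond there, with the aryl group on C7 and the methyl group on C2. A carbon-nitrogen double bond joins N5 and C9, and C6 is a ring methylene between C2 and N5.

Gas phase, electronic energies, barriers from the complex of the two partners; the geometries come from B3LYP-D3(BJ)/def2-SVP. -0.4 kcal/mol: by so much this step's barrier moves from M06-2X/def2-TZVP, 17.0 kcal/mol, to ωB97M-V/def2-TZVP, 16.6 kcal/mol. In its class, 42 steps computed alike, the same change comes to -0.2 kcal/mol in the median and to between -0.5 kcal/mol and +0.3 kcal/mol in eight of ten: this step lies inside that span. In the median the class hardly moves, by -0.2 kcal/mol: what matters is the allowance; the barrier at ωB97M-V/def2-TZVP of a next step computed alike is estimated by its barrier at M06-2X/def2-TZVP with the class's median added, give or take 0.5 kcal/mol: of the steps counted, eight of ten or more bear that out. Left as it stands, this step's 17.0 kcal/mol at M06-2X/def2-TZVP lies 0.4 kcal/mol from its barrier at ωB97M-V/def2-TZVP; adding the median gives 16.8 kcal/mol and leaves 0.2 kcal/mol: within the allowance. This step belongs to the 42 steps counted.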